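`CC(C)(C)[C:8]1=[CH:1][CH:5]=[CH:4]C1.N#C[C:3]#[CH:7]`

Six reacting atoms form the ring at the saddle point of this step: C8, C1, C5 and C4 from the diene, C3 and C7 from the alkyne. The step as drawn is `CC(C)(C)[C:8]1=[CH:1][CH:5]=[CH:4]C1.N#C[C:3]#[CH:7]>>CC(C)(C)[C@@:8]12C[C@@H:4]([CH:5]=[CH:1]1)[C:3](C#N)=[CH:7]2`. The left-hand molecule carries a tert-butyl group on C8, and C4 is the other end of its diene. A methylene carbon links C4 back to C8 and stays in the product as a bridge between them. In the alkyne, C3 carries the cyano group and C7 carries a hydrogen. Two bonds form, C8-C7 and C4-C3. C1-C5 rises to a double bond. C8-C1 and C5-C4 drop to single bonds, and C7-C3 drops to a double bond. The step drawn here, read from left to right, is a Diels-Alder reaction with an alkyne as the dienophile.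

The saddle point and the minima on both sides were optimised at B3LYP-D3(BJ)/def2-SVP, and every other level here is a single point on those structures. How high is the barrier at the level of the geometry? What do the other levels give for this saddle point? And how far does each of them stand from the barrier at the level of the geometry?

Unless the sentence names something else, read every energy as electronic energy at B3LYP-D3(BJ)/def2-SVP in the gas phase and every barrier as measured from the separated molecules. On that footing the calculation puts the step at a 10.6 kcal/mol barrier in electronic energy above the separated molecules at B3LYP-D3(BJ)/def2-SVP in the gas phase. The single points come next, taken one basis set after another. The first of them gives the saddle point a 14.6 kcal/mol barrier in electronic energy above the separated molecules at ωB97X-D/def2-SVP//B3LYP-D3(BJ)/def2-SVP in the gas phase. The second gives it a 17.2 kcal/mol barrier in electronic energy above the separated molecules at ωB97X-D/def2-TZVP//B3LYP-D3(BJ)/def2-SVP in the gas phase. A third basis set brings a 15.9 kcal/mol barrier in electronic energy above the separated molecules at ωB97X-D/6-311+G(d,p)//B3LYP-D3(BJ)/def2-SVP in the gas phase. The list closes with a different functional and a 15.6 kcal/mol barrier in electronic energy above the separated molecules at ωB97M-V/def2-TZVP//B3LYP-D3(BJ)/def2-SVP in the gas phase.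

What about the two ends of the step, the separated molecules and the bridged product? The level of the geometry gives a -37.9 kcal/mol reaction energy in electronic energy between the separate, relaxed molecules of the two sides at B3LYP-D3(BJ)/def2-SVP in the gas phase. The first single point gives a -44.5 kcal/mol reaction energy in electronic energy between the separate, relaxed molecules of the two sides at ωB97X-D/def2-SVP//B3LYP-D3(BJ)/def2-SVP in the gas phase. The second gives a -39.0 kcal/mol reaction energy in electronic energy between the separate, relaxed molecules of the two sides at ωB97X-D/def2-TZVP//B3LYP-D3(BJ)/def2-SVP in the gas phase. The third gives a -40.5 kcal/mol reaction energy in electronic energy between the separate, relaxed molecules of the two sides at ωB97X-D/6-311+G(d,p)//B3LYP-D3(BJ)/def2-SVP in the gas phase. The fourth gives a -40.5 kcal/mol reaction energy in electronic energy between the separate, relaxed molecules of the two sides at ωB97M-V/def2-TZVP//B3LYP-D3(BJ)/def2-SVP in the gas phase.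

Back at the saddle point, the last question remains: how far does each barrier stand from the one at the level of the geometry? Take the first single point again: going from B3LYP-D3(BJ)/def2-SVP to ωB97X-D/def2-SVP//B3LYP-D3(BJ)/def2-SVP, in electronic energy in the gas phase, raises the barrier, counted from the separated molecules, by 4.0 kcal/mol. For the second, going from B3LYP-D3(BJ)/def2-SVP to ωB97X-D/def2-TZVP//B3LYP-D3(BJ)/def2-SVP, in electronic energy in the gas phase, raises the barrier, counted from the separated molecules, by 6.6 kcal/mol. For the third, going from B3LYP-D3(BJ)/def2-SVP to ωB97X-D/6-311+G(d,p)//B3LYP-D3(BJ)/def2-SVP, in electronic energy in the gas phase, raises the barrier, counted from the separated molecules, by 5.3 kcal/mol. And for the fourth, going from B3LYP-D3(BJ)/def2-SVP to ωB97M-V/def2-TZVP//B3LYP-D3(BJ)/def2-SVP, in electronic energy in the gas phase, raises the barrier, counted from the separated molecules, by 5.0 kcal/mol.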